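`O/[CH:1]=[CH:7]\[C:2](O)=[CH:5]/[NH2:8]`

A: Start with the ring of atoms in which the bonds change: at the saddle point the reacting atoms form a ring of six atoms, namely H8, N8, C5, C2, C1 and C7. The open chain is `O/[CH:1]=[CH:7]\[C:2](O)=[CH:5]/[NH2:8]`.

B: Read the bonds off for me. Which are made and which are given up?

A: Two bonds form and one breaks. N8-H8 breaks and the hydrogen goes to carbon, where C7-H8 forms. Across the chain C2-C1 forms. C7 is already joined to both C1 and C2, so a three-membered carbon ring closes in `[H]/[N:8]=[CH:5]/[C:2]1(O)[CH:1](O)[CH2:7]1`.

B: And the double bonds of the chain?

A: N8-C5 rises to a double bond, which leaves an imine end outside the small ring. C2-C5 drops to a single bond. C1-C7 drops to a single bond as well. Both hydroxyl groups stay where they were, one on C1 and one on C2.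

B: Then two things are open. How high is the barrier for this hydrogen shift with ring closure? And how far does that number depend on the level at which the energy is taken?

A: A convention before any energy: what follows is electronic energy at B3LYP-D3(BJ)/def2-SVP in the gas phase wherever nothing else is named, with each barrier counted from the minimum at the reactant end of the path. The saddle point and the minima on both sides were optimised there, and every other level is a single point on those structures.

B: Good. The full set, then, beginning with the geometry's own level.

A: For this saddle point, with the saddle point and the minima on both sides kept as optimised at B3LYP-D3(BJ)/def2-SVP, the barrier in electronic energy above the minimum at the reactant end of the path in the gas phase comes to 69.8 kcal/mol at B3LYP-D3(BJ)/def2-SVP, 69.9 kcal/mol at B3LYP/def2-SVP and 65.1 kcal/mol at M06-2X/def2-TZVP.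

B: Take the dispersion term by itself.

A: At B3LYP-D3(BJ)/def2-SVP, in electronic energy, the D3(BJ) dispersion term moves the barrier, counted from the minimum at the reactant end of the path, by 0.1 kcal/mol, which counts as about the same.

B: And the step to the other level?

A: Going from B3LYP-D3(BJ)/def2-SVP to M06-2X/def2-TZVP//B3LYP-D3(BJ)/def2-SVP, in electronic energy in the gas phase, lowers the barrier, counted from the minimum at the reactant end of the path, by 4.8 kcal/mol.

B: What about the energy between the two ends of the path?

A: At the geometry's own level the calculation finds a reaction energy in electronic energy between the minima at the two ends of the path at B3LYP-D3(BJ)/def2-SVP in the gas phase that comes to 17.2 kcal/mol.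

B: With the dispersion term left off?

A: There the single points yield a reaction energy in electronic energy between the minima at the two ends of the path at B3LYP/def2-SVP//B3LYP-D3(BJ)/def2-SVP in the gas phase that comes to 17.1 kcal/mol.

B: And the third level?

A: On the same structures comes a reaction energy in electronic energy between the minima at the two ends of the path at M06-2X/def2-TZVP//B3LYP-D3(BJ)/def2-SVP in the gas phase that comes to 12.0 kcal/mol.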